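`C[O:5][C:7]1(O)C[N:6]=[C:4]1N`

Which of the bonds C7-N6, C4-O5 and C7-O5 have to be made and which broken in `C[O:5][C:7]1(O)C[N:6]=[C:4]1N>>C[O:5][C:4]1(N)[N:6]2C[C:7]21O`? The bonds that change in this step: a carbon-nitrogen bond forms, a carbon-oxygen bond forms, a carbon-oxygen bond breaks and a carbon-nitrogen double bond becomes a single bond; the members of its class, steps that start from one molecule, drawn from a public data set and recomputed here, share this pattern. The class takes in which changing bonds share an atom and leaves out all else in a structure; in size the members go up to 9 non-hydrogen atoms.

What does the reactant hold at these atoms? It is a four-membered ring of C7, a methylene carbon, N6 and C4, with N6 double-bonded to C4 and C4 singly bonded to C7. C7 carries two oxygens, O5 of the methoxy group and the oxygen of a hydroxy group. C4 carries an amino group. Neither C7 nor N6 carries a hydrogen.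

Where do the changing bonds run? C7-O5 breaks and C4-O5 forms, and the methoxy group passes from C7 to its ring neighbour C4. C7-N6 forms across the ring, joining the two atoms that the methylene carbon bridges, and C4-N6 drops to a single bond. At the saddle point C7, O5, C4 and N6 form a ring of four atoms.

What is new in the product? Two three-membered rings share the new C7-N6 bond, one closed through C4 and the other through the methylene carbon. C4 now bears the methoxy group next to the amino group, C7 bears the hydroxy group alone, and N6 has three single bonds, all within the rings.

Both barriers are electronic energies in the gas phase, counted from the minimum at the reactant end of the path, on geometries from B3LYP-D3(BJ)/def2-SVP. This step's barrier is 74.3 kcal/mol at M06-2X/def2-TZVP and 70.9 kcal/mol at ωB97M-V/def2-TZVP: it moves by -3.4 kcal/mol. Eight of ten of the 74 steps of its class computed alike show a move between -3.7 kcal/mol and -1.8 kcal/mol, with a median of -2.6 kcal/mol: this step lies inside that span. For a next step computed alike expect the barrier at ωB97M-V/def2-TZVP within 1.1 kcal/mol of its barrier at M06-2X/def2-TZVP plus the class's median: in the class itself that held for eight of ten or more of the steps. On this step itself the barrier at M06-2X/def2-TZVP lies 3.4 kcal/mol from the one at ωB97M-V/def2-TZVP; the median added brings it to 71.7 kcal/mol, 0.8 kcal/mol away: within the allowance. The 74 steps counted include this step.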